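A: Look at the two reactants as drawn, `C[C@@:6]1(C(F)(F)C(F)(F)F)[CH:1]=[CH:4][CH2:7]1` and `CC(C)(C)O[C@:6]1(C)[CH:1]=[CH:4][CH2:7]1`. Both hold a four-membered ring with one double bond. Both carry a methyl group on C6, and C6 is joined to C7 and to C1 in the ring. The one change also sits on C6: a pentafluoroethyl group in one member, a tert-butoxy group in the other. C7 is a plain methylene end, and C1 and C4 carry one hydrogen each.

B: So the varied group stands right on a reacting atom. Which bonds change?

A: C6-C7 breaks. C6-C1 rises to a double bond. C4-C7 rises to a double bond. C1-C4 drops to a single bond. The ring opens to a diene, `C=C/C=C(\C)C(F)(F)C(F)(F)F` in one member and `C=C/C=C(\C)OC(C)(C)C` in the other.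

B: What would one expect from the structures alone?

A: The forecaster reasoned that a lone pair on the oxygen of the tert-butoxy group would mix into the region of the breaking bond and stabilise the transition state. The forecaster argued that the pentafluoroethyl group would give no such help for want of a lone pair on the carbon attached to C6. The forecaster expected the tert-butoxy member to have the lower barrier and guessed a figure for the gap.

B: How high are the two barriers, then?

A: Unless something else is named, an energy here is an electronic energy at ωB97M-V/def2-TZVP on geometries from B3LYP-D3(BJ)/def2-SVP in the gas phase, and a barrier is counted from the reactant at its lowest located minimum. The blind forecast that the tert-butoxy member would have the lower barrier holds: the barrier in electronic energy above the reactant at its lowest located minimum at ωB97M-V/def2-TZVP//B3LYP-D3(BJ)/def2-SVP in the gas phase for the tert-butoxy member, 28.7 kcal/mol, is lower than that for the pentafluoroethyl member, 42.7 kcal/mol.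

B: And the gap between them?

A: The barrier in electronic energy above the reactant at its lowest located minimum at ωB97M-V/def2-TZVP//B3LYP-D3(BJ)/def2-SVP in the gas phase of the pentafluoroethyl member lies 14.0 kcal/mol above that of the tert-butoxy member. The blind forecast of 9.0 kcal/mol for the gap by which the tert-butoxy member would lie below the other, both barriers taken in electronic energy above the reactant at its lowest located minimum at ωB97M-V/def2-TZVP//B3LYP-D3(BJ)/def2-SVP in the gas phase, came out 5.0 kcal/mol too small.

B: Now the transition states. The varied group stands on C6. How far has C6-C7 come in each member?

A: The bond orders are of Wiberg's kind, in the IAO basis, at B3LYP-D3(BJ)/def2-SVP. The share of its change in bond order that C6-C7 has made at the transition state of the tert-butoxy member, 50%, is larger than that at the transition state of the pentafluoroethyl member, 44%.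

B: And the length of that bond at the two saddle points?

A: In the optimised structures, C6-C7 at the transition state of the tert-butoxy member, 2.18 Å, and that bond at the transition state of the pentafluoroethyl member, 2.19 Å, are about the same.

B: Where does each saddle point sit between reactant and product?

A: The transition state is central in both members.

B: What about the end of the step, with the diene formed?

A: For the whole ring opening, the reaction energy in electronic energy between the separate, relaxed molecules of the two sides at ωB97M-V/def2-TZVP//B3LYP-D3(BJ)/def2-SVP in the gas phase for the tert-butoxy member, -12.8 kcal/mol, is lower than that for the pentafluoroethyl member, -7.7 kcal/mol.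

B: One last look: what does the method behind the geometries give for the two barriers?

A: The barrier in electronic energy above the reactant at its lowest located minimum at B3LYP-D3(BJ)/def2-SVP in the gas phase for the tert-butoxy member, 24.6 kcal/mol, is lower than that for the pentafluoroethyl member, 38.8 kcal/mol.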